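What sits at the reacting atoms? In `[CH:2]#[C:3]c1ccc(OC)cc1`, a triple bond joins C3, which carries a para-methoxyphenyl ring, to C2, which carries one hydrogen. In `C[S:1][OH:5]`, S1 carries a methyl group and O5, and O5 carries H5. The full step is drawn as `COc1ccc([C:3]#[CH:2])cc1.C[S:1][OH:5]>>COc1ccc([C:3](=[CH2:2])[S@@:1](C)=[O:5])cc1`.

As drawn, from left to right, this step is a syn addition of a sulfenic acid to an alkyne over five centres, giving the vinyl sulfoxide.

What stands on the product side? One molecule, `[CH2:2]=[C:3](c1ccc(OC)cc1)[S@@:1](C)=[O:5]`, holds all the atoms of both partners. C2 is now a methylene end, with the former H5 beside its own hydrogen. C3 now carries S1 next to the ring. S1 bears the methyl group, O5 and C3, and the drawing fixes one configuration at this sulfur.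

Which bonds are new and which are gone? C2-H5 forms and C3-S1 forms, while O5-H5 breaks: H5 passes from O5 to C2. C2-C3 is drawn triple on the left and double on the right. The sulfur-oxygen bond is drawn single in the acid and double in the sulfoxide, where O5 carries no hydrogen.

One set of geometries, optimised at B3LYP-D3(BJ)/def2-SVP, serves both levels; the energies are electronic, in the gas phase; a reaction energy is the difference between the separate, relaxed molecules of the two sides.

The reaction energy of this step is -26.8 kcal/mol at B3LYP-D3(BJ)/def2-SVP, -31.3 kcal/mol at ωB97M-V/def2-TZVP, a shift of -4.5 kcal/mol.

In this class, with 289 steps counted, the median shift is -4.4 kcal/mol, with eight of ten between -5.1 kcal/mol and -2.8 kcal/mol; this step is among those counted and lies inside that span.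

On a further step of the class, its reaction energy at B3LYP-D3(BJ)/def2-SVP less 4.4 kcal/mol stands for the one at ωB97M-V/def2-TZVP, usually to within 1.6 kcal/mol (how far the span above reaches from its median); that margin is on the change of level alone.

Applied to this step, the rule turns -26.8 kcal/mol into -31.2 kcal/mol (less 4.4 kcal/mol), where ωB97M-V/def2-TZVP gives -31.3 kcal/mol; 0.1 kcal/mol apart, inside the margin.

How often such an estimate holds was counted on some computed cases of the class; for further cases it may hold less often.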